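In `C[C:9](C)=[O+:2][O-:6].COCC1([SH:1])CC1>>COCC1([S:1][C:9](C)(C)[O:2][OH:6])CC1`, C9-S1 forms, O6-H1 forms and S1-H1 breaks. You can read all of that off the drawing: the sulfur S1 ends up on C9, and the hydrogen H1 ends up on the outer oxygen, O6.

Now make one change. Keep the partner `CC(C)=[O+][O-]` and replace the thiol `COCC1([SH:1])CC1` by `CCOC(=O)C1([SH:1])CC1`. Where does the change sit? Both thiols have a three-membered carbon ring. One ring carbon carries the sulfur and also the varied group, methoxymethyl in one member and ethoxycarbonyl in the other. The group stands next to S1, an atom that makes one bond and gives up another.

What does the swap do to the barrier? And what happens to the bonds at the transition state? Start with the ground rules for energies: here the level is ωB97M-V/def2-TZVP//B3LYP-D3(BJ)/def2-SVP in the gas phase, energies are told in electronic energy and a barrier is measured from the separated molecules, save where something else is named. For the swap you have just made, from the methoxymethyl member to the ethoxycarbonyl member the barrier in electronic energy above the separated molecules at ωB97M-V/def2-TZVP//B3LYP-D3(BJ)/def2-SVP in the gas phase goes down by 2.3 kcal/mol, from -2.6 kcal/mol to -4.9 kcal/mol.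

Now look at each member's transition state. You need a yardstick for how far a bond has travelled: the bond orders are of Wiberg's kind, in the IAO basis, at B3LYP-D3(BJ)/def2-SVP. Where do you begin? With the atom beside the group, S1, and its two bonds, S1-H1 and C9-S1. Then comes O6-H1, the bond that takes over H1. How do these three compare across the pair, in length and in progress? The two members are about the same in the C9-S1 distance, the O6-H1 distance, the S1-H1 distance, the share of its change in bond order that C9-S1 has made, the share of its change in bond order that O6-H1 has made and the share of its change in bond order that S1-H1 has made, all at the transition state.

Take the hydrogen in transit between S1 and O6: O6-H1 and S1-H1 are about equally far along at the transition state of the methoxymethyl member. Ask the same of the other member: O6-H1 and S1-H1 are about equally far along at the transition state of the ethoxycarbonyl member. And where on the path does the saddle point sit? The transition state is early in both members.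

Where does the step end? The reaction energy in electronic energy between the separate, relaxed molecules of the two sides at ωB97M-V/def2-TZVP//B3LYP-D3(BJ)/def2-SVP in the gas phase for the methoxymethyl member, -46.4 kcal/mol, is lower than that for the ethoxycarbonyl member, -44.2 kcal/mol.

Here is one more comparison of the two barriers, for you to set beside the one you met above: the barrier in electronic energy above the separated molecules at B3LYP-D3(BJ)/def2-SVP in the gas phase for the methoxymethyl member, -9.7 kcal/mol, is higher than that for the ethoxycarbonyl member, -11.5 kcal/mol.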